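`C[C:5](=[O:9])[C@@H:7](c1ccncc1)[SiH3:2]>>C/[C:5]([O:9][SiH3:2])=[CH:7]\c1ccncc1`

`CC(C)(C)[C@@H:7]([C:5](C)=[O:9])[SiH3:2]>>CC(C)(C)/[CH:7]=[C:5](\C)[O:9][SiH3:2]`

The pair shown is made of two reactions of a single class: from left to right as drawn, a 1,3-shift of a silyl group from carbon to oxygen each time.

One group separates the two structures: the 4-pyridyl member has a 4-pyridyl ring on C7, and the tert-butyl member has a tert-butyl group there. The ring is joined to C7 through the ring carbon opposite its nitrogen; the tert-butyl group is joined through its central carbon, which carries three methyl groups.

Left-hand side, both members: a methyl ketone, with O9 double-bonded to C5. C5 is joined to C7, and C7 carries the silyl group through Si2, one hydrogen and the varied group.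

Right-hand side, both members: the silyl ether of an enol. Si2 sits on O9, O9 is singly bonded to C5, and C5 is double-bonded to C7, which carries one hydrogen and the varied group.

Bond changes, same for both members: Si2-O9 forms and Si2-C7 breaks. C7-C5 rises to a double bond, and C5-O9 drops to a single bond.

Position of the varied group, note for later: on both sides it stands directly on C7, an atom whose bonds change. On the left that atom holds Si2; on the right it is one end of the new double bond.

A difference of 1.0 kcal/mol or less is too close to call; above that, the lower reaction energy is the more negative or less positive one; structures are not part of the comparison: reactants and products are the gas-phase ones in both media; one definition serves both members: right-hand side less left-hand side, taken between the reactant and the product, each at its lowest located minimum; the level B3LYP-D3(BJ)/def2-SVP and electronic energy are common to the four reaction energies.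

The 4-pyridyl member has a reaction energy of -8.5 kcal/mol in the gas phase, the tert-butyl member one of -4.4 kcal/mol: the 4-pyridyl member is lower in reaction energy by 4.1 kcal/mol.

In a conductor-like polarizable continuum model of toluene the reaction energy of the 4-pyridyl member is -7.4 kcal/mol and that of the tert-butyl member -3.2 kcal/mol: the 4-pyridyl member is lower in reaction energy by 4.2 kcal/mol.

Subtracting the 4-pyridyl member's reaction energy from the tert-butyl member's gives the energy of a formal exchange: the tert-butyl member's reaction forwards, the 4-pyridyl member's backwards.

Between the gas phase and the conductor-like model of toluene the shifts in reaction energy are +1.1 kcal/mol for the 4-pyridyl member, +1.2 kcal/mol for the tert-butyl member; that takes the difference from +4.1 kcal/mol to +4.2 kcal/mol: a change of 0.1 kcal/mol.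

For this class the count runs over 196 pairs, which draw on 185 reactions: this change of medium shifts a reaction energy by 1.0 kcal/mol and the difference within a pair by 0.2 kcal/mol, median sizes; in eight pairs out of ten the difference changes by at most 0.4 kcal/mol; 145 pairs can be ranked in the gas phase, and in the conductor-like model of toluene the ranking is unchanged in 143, reversed in none and lost, as too close, in 2; that count includes this pair.

If the pair is a new one of this class, the difference in the gas phase is kept as the estimate in the conductor-like model of toluene, with 0.4 kcal/mol either way covering eight cases out of ten; the ranking is kept in 143 of 145 ranked pairs; one reaction energy alone shifts by 1.0 kcal/mol in the median, at least double the 0.2 kcal/mol of a difference; the 0.4 kcal/mol reflects how the differences scatter, not how accurate the continuum model is.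

Held against that rule, this pair's difference changes by 0.1 kcal/mol, within the rule's 0.4 kcal/mol; the ranking is the same both times: the 4-pyridyl member lies lower in the gas phase and in the conductor-like model of toluene.

How often such an estimate holds was counted on some computed cases of the class; for further cases it may hold less often.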